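`C[N:7]=[CH2:6].C[C:4](C)=[CH:1]O`

Which bonds between C6, N7, C4 and C1 have to be made, and which have to give way, in `C[N:7]=[CH2:6].C[C:4](C)=[CH:1]O>>C[N:7]1[CH2:6][C:4](C)(C)[CH:1]1O`?

The class of this step gathers steps that start from two molecules, drawn from a public data set and recomputed alike, in each of which, as here, a carbon-carbon bond forms, a carbon-nitrogen bond forms, a carbon-carbon double bond becomes a single bond and a carbon-nitrogen double bond becomes a single bond.

The class takes in which changing bonds share an atom and leaves out all else in a structure; in size the members go up to 10 non-hydrogen atoms.

What are the two molecules? One molecule is an imine, `C[N:7]=[CH2:6]`: a methylene end, C6, is doubly bonded to N7, and N7 carries a methyl group. The other is an enol, `C[C:4](C)=[CH:1]O`: C4 carries two methyl groups and is doubly bonded to C1, and C1 carries a hydroxyl group and one hydrogen.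

Which atoms pair up? C6-C4 is a new bond between the methylene carbon of the imine and the carbon of the enol with the two methyl groups. N7-C1 is a new bond between the imine nitrogen and the carbon with the hydroxyl group. Two bonds form, and each joins the imine to the enol.

What becomes of the double bonds? C4-C1 drops to a single bond. C6-N7 drops to a single bond.

What is new in the product? `C[N:7]1[CH2:6][C:4](C)(C)[CH:1]1O` is a saturated ring of four atoms, with N7, C6, C4 and C1 in turn around it. C1 now bears the ring nitrogen, the hydroxyl group and a hydrogen. C4 bears two methyl groups and two ring carbons. N7 bears its methyl group and two ring carbons.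

Electronic energies in the gas phase, barriers from the separated molecules; both levels on geometries from B3LYP-D3(BJ)/def2-SVP.

Between B3LYP-D3(BJ)/def2-SVP and ωB97M-V/def2-TZVP this step's barrier moves by +2.3 kcal/mol: from 55.0 kcal/mol to 57.3 kcal/mol.

Eight of ten of the 85 steps of its class computed alike show a move between +1.2 kcal/mol and +4.6 kcal/mol, with a median of +2.7 kcal/mol: this step lies inside that span.

The barrier at ωB97M-V/def2-TZVP of a next step computed alike is estimated by its barrier at B3LYP-D3(BJ)/def2-SVP with the class's median added, give or take 1.9 kcal/mol: of the steps counted, eight of ten or more bear that out.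

This step itself: 55.0 kcal/mol at B3LYP-D3(BJ)/def2-SVP against 57.3 kcal/mol at ωB97M-V/def2-TZVP, 2.3 kcal/mol apart; with the median added 57.7 kcal/mol, 0.4 kcal/mol apart: within the allowance.

The 85 steps counted include this step.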